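Let us begin with what the forecaster could see: the structures, the bonds that change, the level and the medium. It saw no number from the calculation, neither an energy nor a distance. We put the same thing on the board, `CC(C)(C)[C:7]#[N+:3][CH2-:2].C1CC1[C:4]#[CH:8]>>CC(C)(C)[C:7]1=[N:3][CH2:2][CH:8]=[C:4]1C1CC1`, and read it slowly. On the left, C2 is a methylene end with a formal minus charge, joined to N3, which bears a formal plus charge. N3 is triply bonded to C7, and C7 carries the tert-butyl group. In the other molecule, C4 carries the cyclopropyl group and C8 is the terminal alkyne carbon with its hydrogen. Two bonds form, C7-C4 and C2-C8. The drawn product contains a five-membered ring.

The step drawn here, read from left to right, is a 1,3-dipolar cycloaddition of a nitrile ylide to an alkyne.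

Partner A is `[CH2-:2][N+:3]#[C:7]C(C)(C)C`, which bears C2, N3 and C7, and partner B is `[CH:8]#[C:4]C1CC1`, which bears C4 and C8.

Now we follow the forecaster through its reasoning, one guess at a time. The forecaster reasoned that partner A would be a strongly nucleophilic dipole with its highest occupied orbital concentrated on C2, but it probably mistook the end, since in such a nitrile ylide that orbital is usually largest on the nitrile carbon, here C7. From its own premise it reasoned that C2 would attack C8, the unsubstituted end of partner B. The tert-butyl group on C7 and the cyclopropyl group on C4 should keep the C7-C4 contact long. The forecaster expected a short C2-C8 distance at the transition state and a much longer C7-C4 distance.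

Then comes the height of the barrier. The forecaster thought that partner A would be a very reactive dipole. The forecaster argued that partner B would have no activating acceptor and that the groups at the C7-C4 end would push the barrier up somewhat. The forecaster judged that the large energy release from two new sigma bonds would keep the barrier in check. The forecaster concluded that the transition state would be early because the step should be strongly exothermic and both forming bonds should still be long there.

We leave the reasoning there and open the calculation, taking the geometry of the transition state to begin with. The optimised structure has a C7-C4 distance of 2.50 Å at the transition state, and the forecast of 2.75 Å for C7-C4 turned out 0.25 Å too long. At the other end of the forming ring we find a C2-C8 distance of 2.43 Å, and the forecast of 2.25 Å for C2-C8 turned out 0.18 Å too short. C2-C8 at the transition state, 2.43 Å, is shorter than C7-C4, 2.50 Å. For scale, the finished ring has a C7-C4 distance of 1.50 Å at the product end of the path and a C2-C8 distance of 1.50 Å.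

For the height of the climb we need a convention: unless the sentence names something else, read every energy as enthalpy at PBE0-D3(BJ)/def2-TZVP on geometries from B3LYP-D3(BJ)/def2-SVP in the gas phase and every barrier as measured from the separated molecules. We write down a 5.8 kcal/mol barrier at B3LYP-D3(BJ)/def2-SVP in the gas phase, in electronic energy, above the separated molecules. Beside it goes a 6.7 kcal/mol barrier at PBE0-D3(BJ)/def2-TZVP//B3LYP-D3(BJ)/def2-SVP in the gas phase, in enthalpy, above the separated molecules, and the blind forecast of 11.0 kcal/mol for the barrier in enthalpy above the separated molecules at PBE0-D3(BJ)/def2-TZVP//B3LYP-D3(BJ)/def2-SVP in the gas phase turned out 4.3 kcal/mol too high. For the step as a whole the board gets a reaction energy of -92.8 kcal/mol at PBE0-D3(BJ)/def2-TZVP//B3LYP-D3(BJ)/def2-SVP in the gas phase, in enthalpy, between the separate, relaxed molecules of the two sides.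

How does the electronic barrier divide between the two partners? Here the 9.9 kcal/mol of electronic energy to distort partner A, the 7.3 kcal/mol of electronic energy to distort partner B and the electronic interaction energy of -11.4 kcal/mol between them add up to the barrier of 5.8 kcal/mol in electronic energy above the separated molecules at B3LYP-D3(BJ)/def2-SVP in the gas phase. The electronic distortion energy of partner B at B3LYP-D3(BJ)/def2-SVP in the gas phase, 7.3 kcal/mol, is smaller than that of partner A, 9.9 kcal/mol.

What about the orbitals that face each other? The calculation places the HOMO of partner A at -5.3 eV at B3LYP-D3(BJ)/def2-SVP and the LUMO of partner B at 0.9 eV at B3LYP-D3(BJ)/def2-SVP. The gap from the HOMO of partner A to the LUMO of partner B at B3LYP-D3(BJ)/def2-SVP, 6.2 eV, is smaller than the gap from the HOMO of partner B to the LUMO of partner A at B3LYP-D3(BJ)/def2-SVP, 6.7 eV.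

Before we look at electrons and bonds, one definition: by bond order is meant the Wiberg bond order in the IAO basis, by charge the IAO charge, at B3LYP-D3(BJ)/def2-SVP. Partner A has given up 0.10 e of charge at the transition state, and partner B has taken up 0.10 e of charge at the transition state. On the board we pair C7 with a charge of -0.08 e at the reactant end of the path with C7 with a charge of 0.02 e at the transition state.

Now the bonds themselves. The two new contacts appear as C7-C4 with a bond order of 0.19 and C2-C8 with a bond order of 0.22. Two other ring bonds appear as C4-C8 with a bond order of 2.62 and C2-N3 with a bond order of 1.46.

How far along is this structure, then? C7-C4 stands at 18% of its change in bond order, and C2-C8 stands at 21% of its change in bond order. C2-C8 and C7-C4 are about equally far along at the transition state, with a synchronicity of 0.92 at the transition state. The path runs in one stage. On average the two forming bonds stand at 20% of their change in bond order at the transition state, and the blind forecast that the transition state would be early holds: this is an early transition state.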